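The bonds that have to be made and broken can be read off the labelled reaction: `FC(F)(F)[C:1]([CH:3]=[CH2:9])=[O:4].C1CO[CH:8]=[CH:5]C1>>FC(F)(F)[C:1]1=[CH:3][CH2:9][C@@H:8]2OCCC[C@@H:5]2[O:4]1`. As drawn, from left to right, this step is a hetero-Diels-Alder reaction of a heterodiene with an alkene.

Two bonds have to be made, C9-C8 and O4-C5, and each joins one molecule to the other. No bond breaks outright; the change in the old bonds lies in their double-bond character. C1-O4 drops to a single bond, C9-C3 drops to a single bond, and C8-C5 drops to a single bond. C3-C1 rises to a double bond, and it is the one double bond in the new ring.

The first molecule on the left is trifluoromethyl vinyl ketone. Its four-atom chain runs O4, C1, C3, C9, with the trifluoromethyl group on C1 and a methylene end at C9. The second molecule is dihydropyran, a six-membered ring with one oxygen. That ring oxygen sits on C8, and C8 and C5 each carry one hydrogen.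

The right side is a single molecule with two six-membered rings that share the edge between C8 and C5. The new ring runs O4, C1, C3, C9, C8, C5. The two ring oxygens stand on neighbouring carbons, O4 on C5 and the other on C8, and the drawing marks both of these carbons as stereocentres.

In this class two molecules become one; each reaction energy is the difference between the separate, relaxed molecules of the two sides: what the product side has, less what the reactant side has; a single level serves throughout, B3LYP-D3(BJ)/def2-SVP in the gas phase, for geometries and harmonic frequencies too. A correction of +4.7 kcal/mol leads from this step's reaction energy of -29.3 kcal/mol in electronic energy to -24.6 kcal/mol with zero-point energy. The correction is a change in zero-point energy, the energy that every vibration keeps even at absolute zero: one molecule made from two has more vibrations than the two had together. Class aside, over 22,029 computed steps in which two molecules become one, none larger than 28 non-hydrogen atoms, around a median of +4.5 kcal/mol, four in five of the corrections lie from +3.4 kcal/mol to +5.6 kcal/mol; so a step of no known class is estimated by its electronic reaction energy plus 4.5 kcal/mol, with 1.1 kcal/mol as the margin. That count is mostly of cycloadditions, though, and a whole class of any kind can lie outside its margin. In this class by itself 174 steps are counted: a median correction of +5.3 kcal/mol, with four in five from +4.9 kcal/mol to +6.0 kcal/mol; this step lies under that range. The finer rule puts the reaction energy with zero-point energy of a further step of the class at its electronic reaction energy plus 5.3 kcal/mol, margin 0.7 kcal/mol (how far that range reaches from its median); the margins told here describe the correction's spread, not the reaction energy's accuracy. This step by the coarser rule: -24.8 kcal/mol, against -24.6 kcal/mol from the calculation, a gap of 0.2 kcal/mol, inside that rule's margin of 1.1 kcal/mol. With the class's median instead, -29.3 kcal/mol plus 5.3 kcal/mol makes -24.0 kcal/mol, 0.6 kcal/mol away from the computed -24.6 kcal/mol, inside the class's margin of 0.7 kcal/mol; the nearer estimate is the coarser one; a step beyond the end of the class's range that lies nearer the median can still lie inside the class's margin, which is that range's longer side.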